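I start from the drawing: `Clc1ccc([N:6]=[N+:2]=[N-:8])cc1.N#C[C:7](C#N)=[CH2:3]>>N#C[C:7]1(C#N)[N:8]=[N:2][N:6](c2ccc(Cl)cc2)[CH2:3]1`. N6 carries the chlorophenyl ring. N2 sits in the middle of the chain, bonded to N6 and N8. N8 is the bare end of the chain. On the alkene, C7 carries two cyano groups, and C3 is a methylene end with only hydrogens on it.

Now I pair up the ends. Two bonds form, N6-C3 and N8-C7. C3-C7 drops to a single bond, and so does N2-N6. A five-membered ring closes in the product, made of C7, N8, N2, N6 and C3. C7 keeps both cyano groups and now stands beside N8 in that ring. That settles the connectivity.

As drawn, from left to right, this step is a 1,3-dipolar cycloaddition of an azide to an alkene.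

Three things are still open. How high is the barrier? What does the reaction energy come to? How far do these numbers differ from level to level?

I need a starting level. The saddle point and the minima on both sides were optimised at B3LYP-D3(BJ)/def2-SVP, and every other level here is a single point on those geometries. The level is B3LYP-D3(BJ)/def2-SVP in the gas phase, the energies are given in electronic energy and a barrier is counted from the separated molecules, unless something else is named. The calculation gives a barrier of 10.9 kcal/mol at B3LYP-D3(BJ)/def2-SVP in the gas phase, in electronic energy, above the separated molecules. For the whole step I note a -16.4 kcal/mol reaction energy at B3LYP-D3(BJ)/def2-SVP in the gas phase, in electronic energy, between the separate, relaxed molecules of the two sides.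

I take the next level now. Here I get a barrier of 13.8 kcal/mol at M06-2X/6-31G(d)//B3LYP-D3(BJ)/def2-SVP in the gas phase, in electronic energy, above the separated molecules. The whole step comes to a -22.9 kcal/mol reaction energy at M06-2X/6-31G(d)//B3LYP-D3(BJ)/def2-SVP in the gas phase, in electronic energy, between the separate, relaxed molecules of the two sides. What is the shift in the barrier? From B3LYP-D3(BJ)/def2-SVP to M06-2X/6-31G(d)//B3LYP-D3(BJ)/def2-SVP the barrier, counted from the separated molecules, rises by 2.9 kcal/mol; both barriers are in electronic energy in the gas phase.

Two levels remain. I do the first of them now. The saddle point stands at a barrier of 12.9 kcal/mol at PBE0-D3(BJ)/def2-TZVP//B3LYP-D3(BJ)/def2-SVP in the gas phase, in electronic energy, above the separated molecules. The product side gives a -19.8 kcal/mol reaction energy at PBE0-D3(BJ)/def2-TZVP//B3LYP-D3(BJ)/def2-SVP in the gas phase, in electronic energy, between the separate, relaxed molecules of the two sides. Again I ask for the shift. From B3LYP-D3(BJ)/def2-SVP to PBE0-D3(BJ)/def2-TZVP//B3LYP-D3(BJ)/def2-SVP the barrier, counted from the separated molecules, rises by 2.0 kcal/mol; both barriers are in electronic energy in the gas phase.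

One more remains. This time the calculation has a barrier of 15.7 kcal/mol at ωB97M-V/def2-TZVP//B3LYP-D3(BJ)/def2-SVP in the gas phase, in electronic energy, above the separated molecules. For the step as a whole I write down a -20.2 kcal/mol reaction energy at ωB97M-V/def2-TZVP//B3LYP-D3(BJ)/def2-SVP in the gas phase, in electronic energy, between the separate, relaxed molecules of the two sides. One shift is left to note. From B3LYP-D3(BJ)/def2-SVP to ωB97M-V/def2-TZVP//B3LYP-D3(BJ)/def2-SVP the barrier, counted from the separated molecules, rises by 4.8 kcal/mol; both barriers are in electronic energy in the gas phase.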